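`c1ccc([N-:6][N+:7]#[CH:2])cc1.C[C:8](C)=[CH2:1]`

A phenyl ring sits on N6 and two methyl groups sit on C8 in the reaction as drawn: `c1ccc([N-:6][N+:7]#[CH:2])cc1.C[C:8](C)=[CH2:1]>>C[C:8]1(C)[N:6](c2ccccc2)[N:7]=[CH:2][CH2:1]1`. As drawn, from left to right, this step is a 1,3-dipolar cycloaddition of a nitrile imine to an alkene. The nitrile imine is a chain of three atoms, C2, N7 and N6. C2 carries one hydrogen and is joined to N7 by a triple bond; N7 bears a formal positive charge, and N6, next to it, a formal negative charge. The alkene has a double bond between C1, a methylene end with two hydrogens, and C8, which holds no hydrogen. Two bonds form: C2-C1 joins the hydrogen-bearing end of the chain to the methylene end, and N6-C8 joins the phenyl-bearing nitrogen to the carbon with the methyl groups. C1-C8 drops to a single bond, and C2-N7 drops to a double bond. Both formal charges are gone in the product, a ring of five atoms. A solvent model enters by single points alone, on the geometries optimised in the gas phase; the barriers told here are electronic energies, all at B3LYP-D3(BJ)/def2-SVP; each barrier stands above the separated molecules. This step's barrier stands at 2.6 kcal/mol in the gas phase and at 3.6 kcal/mol in a conductor-like polarizable continuum model of toluene: a change of +1.0 kcal/mol. Taking the 217 counted steps of the class together, the median of the shifts is +1.2 kcal/mol, and +0.8 kcal/mol to +1.7 kcal/mol is the span of eight in ten; this step, itself counted, lies within that span. Turning to a further step of this class, its barrier in the gas phase plus 1.2 kcal/mol stands for the one in the conductor-like model of toluene; the margin that goes with the estimate is 0.5 kcal/mol, the span's greatest distance from the median; the margin takes up the spread of the shift: how near a continuum model comes to a real solvent is another matter. With this step's own numbers the rule reads 2.6 kcal/mol plus 1.2 kcal/mol, or 3.8 kcal/mol, and the calculation in the conductor-like model of toluene has 3.6 kcal/mol, and that leaves 0.2 kcal/mol, inside the margin; the barrier in the gas phase, left as it is, lies 1.0 kcal/mol from the value computed in the conductor-like model of toluene.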